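Question: for the addition of `N#C[C:2]#[N+:5][O-:4]` to `N#C/[CH:3]=[CH:7]/Cl`, follow the bonds along the computed path and say where the transition state lies and how high the barrier is.

The reacting atoms form a ring of five: C2, N5 and O4 come from the first partner, C3 and C7 from the second. The labelled reaction is `N#C[C:2]#[N+:5][O-:4].N#C/[CH:3]=[CH:7]/Cl>>N#C[C:2]1=[N:5][O:4][C@H:7](Cl)[C@H:3]1C#N`. In the first partner, C2 carries a cyano group and is drawn with a triple bond to N5, which bears a formal positive charge; O4 is attached to N5 and bears the formal negative charge. In the second partner, C3 carries a cyano group and a hydrogen, C7 carries the chlorine and a hydrogen, and the two carbons are joined by a double bond.

Two bonds form. C2-C3 is a new bond between carbon atoms, and O4-C7 is a new bond between the oxygen and the carbon that holds the chlorine. Within the partners, C2-N5 drops to a double bond and C3-C7 drops to a single bond. The product `N#CC1=NO[C@H](Cl)[C@H]1C#N` is a ring of five members in which both formal charges are gone.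

Three things are open. How do the two new bonds stand at successive places on the path? Where on the path does the transition state lie? How high is the barrier?

Two conventions are needed for what comes next. For the energies, unless something else is named, an energy here is an electronic energy at B3LYP-D3(BJ)/def2-SVP in the gas phase, and a barrier is counted from the complex of the two partners. For the bonds, the bond orders are of Wiberg's kind, in the IAO basis and the charges are IAO charges.

The place to begin is on the reactant side of the path, and the things to look at there are the two gaps that have to close, from C2 to C3 and from O4 to C7. In the calculation, 26% into the stretch of the path in which the bonds change, the electronic energy at B3LYP-D3(BJ)/def2-SVP in the gas phase stands at 19.3 kcal/mol above the complex of the two partners; C2-C3 is 2.25 Å long (bond order 0.22), O4-C7 is 2.32 Å long (0.18).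

Where is the top of the path? According to the computed profile, the transition state lies at 32% of the stretch of the path in which the bonds change. Do the bond changes come in separate phases? The answer from the bond orders is that along the path the bonds change in one stage.

Next, look on the product side of the top, again at the same two contacts and at the energy relative to the complex. There, 75% into the stretch of the path in which the bonds change, the electronic energy at B3LYP-D3(BJ)/def2-SVP in the gas phase stands at 4.4 kcal/mol below the complex of the two partners; C2-C3 is 1.67 Å long (bond order 0.85), O4-C7 is 1.87 Å long (0.66).

The remaining question is the height of the top itself. The path's own level yields a 19.8 kcal/mol barrier in electronic energy above the complex of the two partners at B3LYP-D3(BJ)/def2-SVP in the gas phase. A single-point energy on the same geometries gives a 21.2 kcal/mol barrier in electronic energy above the complex of the two partners at ωB97M-V/def2-TZVP//B3LYP-D3(BJ)/def2-SVP in the gas phase.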